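In `[H]/[N:3]=[C:5](\C)[C:4](=[CH2:8])/[CH:9]=[CH:1]\N=C>>C=N[C@@H:1]1[NH+:3]=[C:5](C)[C:4](=[CH2:8])[CH-:9]1`, the new bond to be made is C1-N3, and C1-C9 drops to a single bond. This step is classed by the bonds that change in it: a carbon-nitrogen bond forms and a carbon-carbon double bond becomes a single bond; the other members are steps that start from one molecule, taken from a public data set and computed anew, that share this pattern. Of a structure only the changing bonds, and which of them have an atom in common, decide on membership; 10 non-hydrogen atoms is the largest member's size. The reactant is a neutral open-chain molecule with four double bonds: two between carbon atoms and two between carbon and nitrogen. N3 stands at one end of the chain, where it carries a single hydrogen and a double bond to C5. C5 bears a methyl group and is joined to C4. C4 bears a methylene end, C8, through a double bond, and is joined to C9 on its other side. C9 carries one hydrogen and a double bond to C1. C1 carries one hydrogen and a nitrogen substituent, and this nitrogen is double-bonded to a terminal methylene carbon. In the product, the bond from N3 to C1 closes a five-membered ring of N3, C5, C4, C9 and C1. N3 now bears a formal positive charge beside its hydrogen, and C9 bears a formal negative charge beside its hydrogen, in a molecule that is neutral overall. C1 now has four single bonds and is a stereocentre. The geometries come from B3LYP-D3(BJ)/def2-SVP; the barriers, electronic energies in the gas phase, count from the minimum at the reactant end of the path. At B3LYP-D3(BJ)/def2-SVP this step's barrier is 40.2 kcal/mol, at ωB97M-V/def2-TZVP 41.3 kcal/mol: a move by +1.1 kcal/mol. The 96 steps of its class computed alike show -0.5 kcal/mol in the median for that change, eight of ten between -3.4 kcal/mol and +2.8 kcal/mol: this step lies inside that span. In the median the class hardly moves, by -0.5 kcal/mol: what matters is the allowance; take the barrier at B3LYP-D3(BJ)/def2-SVP of a next step computed alike and add the median of its class; the barrier at ωB97M-V/def2-TZVP should lie within 3.3 kcal/mol of that: it held in eight of ten or more of these steps. With nothing added this step's barriers at B3LYP-D3(BJ)/def2-SVP and at ωB97M-V/def2-TZVP lie 1.1 kcal/mol apart; the class's median added gives a sum of 39.7 kcal/mol, 1.6 kcal/mol away: within the allowance; for this one step adding the median widens the miss. This step belongs to the 96 steps counted.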